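`C[N+:5]([B-:7](F)(F)[CH2:2][CH:8]=[CH2:4])=[C:6](C)C`

Start with the ring: six atoms, B7, C2, C8, C4, C6 and N5, in the reaction `C[N+:5]([B-:7](F)(F)[CH2:2][CH:8]=[CH2:4])=[C:6](C)C>>C[N:5]([B:7](F)F)[C:6](C)(C)[CH2:4][CH:8]=[CH2:2]`. Read from the drawing, C4-C6 forms and C2-B7 breaks in the same step. C8 stands between C2 and C4: C8-C2 rises to a double bond and C4-C8 drops to a single bond. N5-C6 drops to a single bond as well.

That is the methyl member, with the methyl group on N5. The second member, `[CH2:4]=[CH:8][CH2:2][B-:7](F)(F)[N+:5](=[C:6](C)C)C(F)F`, carries a difluoromethyl group on N5 and differs in nothing else. N5 is bonded to C6, which gains a bond, and to B7, which loses one; the changed group sits on that neighbouring atom.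

What has to be known before anything is claimed? How high is each barrier? How far has each of the two bonds come at the transition state? Where does each step end?

A barrier needs a stated convention. The setting, unless another is named: electronic energy, ωB97M-V/def2-TZVP//B3LYP-D3(BJ)/def2-SVP, the gas phase, with a barrier measured from the reactant at its lowest located minimum. For this pair, going from the methyl member to the difluoromethyl member lowers the barrier in electronic energy above the reactant at its lowest located minimum at ωB97M-V/def2-TZVP//B3LYP-D3(BJ)/def2-SVP in the gas phase by 4.5 kcal/mol, from 22.8 kcal/mol to 18.3 kcal/mol.

The bonds need a measure of their own. Bond orders are Wiberg bond orders in the IAO basis, at B3LYP-D3(BJ)/def2-SVP.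

B7 holds the bond that is lost, and B7 is bonded to N5. How far has C2-B7 got? The share of its change in bond order that C2-B7 has made at the transition state of the difluoromethyl member, 37%, is smaller than that at the transition state of the methyl member, 45%. Then the new bond at C6, the other neighbour of N5: how far has C4-C6 got in each member? The two members are about the same in the mean share of their change in bond order that the two forming and breaking bonds have made and the share of its change in bond order that C4-C6 has made, all at the transition state. Within the methyl member, how do the two bonds stand against each other? At the transition state of the methyl member, C2-B7 and C4-C6 are about equally far along.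

A share for each bond leaves open how evenly the pair changes. What does the synchronicity say? The synchronicity at the transition state of the methyl member, 0.99, is larger than that at the transition state of the difluoromethyl member, 0.89. In each member the calculation finds a boat for the ring of reacting atoms. And where does each saddle point stand on its path? The transition state is central in both members.

Now the end of the step: how do the two products stand against their reactants? The reaction energy in electronic energy between the reactant and the product, each at its lowest located minimum at ωB97M-V/def2-TZVP//B3LYP-D3(BJ)/def2-SVP in the gas phase for the difluoromethyl member, -22.0 kcal/mol, is lower than that for the methyl member, -14.6 kcal/mol.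

One question remains: what do the two barriers look like at the level of the geometries? The barrier in electronic energy above the reactant at its lowest located minimum at B3LYP-D3(BJ)/def2-SVP in the gas phase for the methyl member, 18.4 kcal/mol, is higher than that for the difluoromethyl member, 13.5 kcal/mol.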